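Which bonds change in this step, and what barrier does the calculation give for it?

In `C[N+:1](C)([CH2:5][C:4](C(F)F)=[CH2:6])[O-:8]>>C[N:1](C)[O:8][CH2:6][C:4](C(F)F)=[CH2:5]`, C6-O8 has to be made and C5-N1 has to be broken. As drawn, from left to right, this step is a [2,3]-Meisenheimer rearrangement of an allylic amine oxide.

In the reactant `[CH2:6]=[C:4]([CH2:5][N+:1](C)(C)[O-:8])C(F)F`, N1 carries two methyl groups, C5 and O8, and bears a formal positive charge; O8 is bonded to N1 alone and bears a formal negative charge. C5 is a methylene carbon joined to N1 and to C4. C4 bears the difluoromethyl group and is double-bonded to C6, a terminal methylene end. C6-C4 drops to a single bond and C4-C5 rises to a double bond. The product `[CH2:5]=[C:4]([CH2:6][O:8][N:1](C)C)C(F)F` has O8 bonded to C6, now a methylene carbon between O8 and C4, with no formal charge on N1 or O8, and C5 as the terminal methylene end of the new double bond to C4.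

Barriers from the reactant at its lowest located minimum, in electronic energy, in the gas phase, on geometries optimised at B3LYP-D3(BJ)/def2-SVP. The barrier of this step: 12.3 kcal/mol at B3LYP-D3(BJ)/def2-SVP; 14.7 kcal/mol at B3LYP-D3(BJ)/def2-TZVP; the move, +2.4 kcal/mol. In its class the 91 steps computed alike have a median move of +2.3 kcal/mol; eight of ten are found in the span from +0.9 kcal/mol to +3.3 kcal/mol: this step lies inside that span. The B3LYP-D3(BJ)/def2-TZVP barrier of a next step computed alike is estimated from its B3LYP-D3(BJ)/def2-SVP barrier by adding the class's median, and 1.4 kcal/mol is the allowance: among the steps counted the allowance covered eight of ten or more. With no median added, this step's two barriers, 12.3 kcal/mol and 14.7 kcal/mol, are 2.4 kcal/mol apart; the sum with the median is 14.6 kcal/mol, 0.1 kcal/mol the distance left: within the allowance. This step is one of the 91 steps counted. On the same geometries the more reliable ωB97M-V/def2-TZVP gives this step a barrier of 22.2 kcal/mol.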